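Bonds to account for in `C[C@H:1]1[CH:9]=[C:5](c2ccco2)[CH2:7][S:2]1(=O)=O>>C/[CH:1]=[CH:9]/[C:5](c1ccco1)=[CH2:7].O=[S:2]=O`: C1-S2, C7-S2, C1-C9, C5-C7 and C9-C5. Reactant on its own: `C[C@H]1C=C(c2ccco2)CS1(=O)=O`. Products on their own: `C=C(/C=C/C)c1ccco1` and `O=S=O`.

As drawn, from left to right, this step is a cheletropic loss of sulfur dioxide from a 3-sulfolene to a diene.

Going through the reactant, for my own later use. Its ring has five atoms, in the order S2, C1, C9, C5, C7, and back to S2. S2 carries two oxygens, each drawn with a double bond, and it is held in the ring by C1 and C7. The one ring double bond is C9-C5.

Now the changes. C1-S2 breaks and C7-S2 breaks, in the same step, and the sulfur leaves with both its oxygens as a small molecule of its own. No new bond forms between atoms that were unbonded in the reactant. The carbon chain stays in one piece and is simply rebonded: C1-C9 rises to a double bond, C5-C7 rises to a double bond, and C9-C5 drops to a single bond. So the four carbons C1, C9, C5 and C7 end up as the diene, with its two double bonds joined through C9-C5.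

What the reacting atoms carry, as drawn. C1 bears a methyl group and one hydrogen, and it is the stereocentre of the reactant. In the diene, C1 is an alkene carbon, and its methyl group and C5 are drawn trans across C1-C9. C7 bears two hydrogens and no other group, and it ends as the methylene end of the diene. So the two carbons that lose sulfur differ: C1 has the methyl group, C7 has none. C9 bears one hydrogen. C5 bears a furan ring, attached through the ring carbon next to the furan oxygen, and it keeps that ring throughout. None of the furan bonds is among the bonds to account for.

At B3LYP-D3(BJ)/def2-SVP in the gas phase: electronic energies, counted from the minimum at the reactant end of the path; a bond's progress is the share made of its change in Wiberg bond order between the path's two ends. 18.3 kcal/mol up to the saddle point, +1.7 kcal/mol from end to end of the path. The saddle point has C1-S2 at 2.48 Å (bond order 0.26) and C7-S2 at 2.07 Å (bond order 0.51). At the saddle point the two breaking bonds have come 50% of their way on the mean; its class, 408 steps computed alike, has a median of 54%, with eight of ten from 50% to 58%: this step lies at the lower edge of that span, within a point of its end. Up to a reaction energy of +1.1 kcal/mol, their median, these steps make up the half with the lower reaction energies, with saddle points at a median of 54%; the other half at 55%: within a point of each other: in this class the two halves do not part; this step is of the half with the higher reaction energies. Three classes, computed alike and ordered by their median reaction energies, each with that median and, behind it, the median of how far the bonds have come at its saddle points: 165 steps of the kind a Curtius rearrangement: -47.7 kcal/mol, 35%; 90 steps of the kind a [3,3]-sigmatropic rearrangement of an allylic imidate to an amide (the Overman type): -19.1 kcal/mol, 45%; this step's own class, 408 steps: +1.1 kcal/mol, 54%. Within 4 points of the median of this step's class: there lie eight of ten or more of its steps, and so much a next step of the class has to allow for. On the same geometries the more reliable ωB97M-V/def2-TZVP gives this step a barrier of 31.9 kcal/mol and a reaction energy of +13.9 kcal/mol. At ωB97M-V/def2-TZVP the median reaction energy for this step's class would be about +14 kcal/mol in place of +1.1 kcal/mol. At ωB97M-V/def2-TZVP the median reaction energy for the Curtius rearrangement would be about -56 kcal/mol in place of -47.7 kcal/mol.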